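Notes to self on the diazoalkane plus bromoalkyne step. On seeing the structures, the forecaster thought of a dipolar cycloaddition in which the diazo unit and the alkyne close a ring in a single event. The whole step is `CC[C:1](C)=[N+:3]=[N-:9].C[C:8]#[C:4]Br>>CC[C@@:1]1(C)[N:3]=[N:9][C:4](Br)=[C:8]1C`. For names, partner A is `CC[C:1](C)=[N+:3]=[N-:9]`, which bears C1, N3 and N9, and partner B is `C[C:8]#[C:4]Br`, which bears C4 and C8.

What the drawing shows before any number: C1 carries an ethyl and a methyl group and is joined to N3, which is joined to the terminal N9. On the alkyne, C8 carries the methyl group and C4 carries the bromine. C1-C8 forms and N9-C4 forms, so a ring closes. The product ring has five members, with a quaternary C1 and a double bond drawn between N3 and N9. The C8-C4 triple bond drops to a double bond, and the C1-N3 double bond drops to a single bond.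

Now the reasoning toward the barrier. The forecaster reasoned that the two alkyl groups on C1 push up the occupied orbital of the dipole, and it reasoned that this should help the climb. Against that, it thought that the same alkyl groups and the alkyne methyl get in each other's way around the new carbon-carbon bond. The forecaster judged that bromine does only a weak job of activating the alkyne. Weighing these, it expected a middling climb, which should lie somewhat under what an alkyne with no activation would need.

On the geometry, the forecaster pictured the carbon-carbon contact as the tighter of the two at the saddle point, since it thought the diazo carbon is the attacking end. It also expected the groups on C1 to stretch that contact a little. The nitrogen-carbon contact should then be the looser one, in the forecaster's view. The forecaster argued that both contacts would still be long against ordinary single bonds. It also expected a large release of energy, so it expected the saddle point to come early.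

Over to the calculation, geometry first. The reacting atoms form a ring of five atoms at the saddle point, and along the path the bonds change in one stage. The optimised saddle point has a C1-C8 distance of 2.39 Å at the transition state; for reference, the finished bond shows a C1-C8 distance of 1.51 Å at the product end of the path. On that carbon-carbon contact, the blind forecast of 2.30 Å for C1-C8 at the transition state was 0.09 Å too short, which counts as a hit. The other closing contact comes out as an N9-C4 distance of 2.31 Å, against an N9-C4 distance of 1.43 Å at the product end of the path. The blind forecast of 2.45 Å for N9-C4 at the transition state was 0.14 Å too long, which counts as a hit. The guess that the carbon-carbon contact would be the tighter of the two does not hold, though: N9-C4 is the shorter at the saddle point.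

Next question: how much bonding is there at those distances? Convention for what follows: charges are IAO charges and bond orders are Wiberg bond orders in the IAO basis, at B3LYP-D3(BJ)/def2-SVP. Side by side, the bond order of C1-C8 at the transition state, 0.24, and that of N9-C4, 0.23, are about the same. The bonds inside the partners are worth noting too: the computed structure shows a bond order of 1.31 for C1-N3 at the transition state, a bond order of 2.28 for N3-N9 and a bond order of 2.50 for C8-C4. As a share of the whole change, the two forming bonds have made 23% of their change in bond order on average. Regarding where the saddle point sits on the path, the blind forecast that the transition state would be early holds: this is an early transition state.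

Then the energies. Convention, once: the level is ωB97M-V/def2-TZVP//B3LYP-D3(BJ)/def2-SVP in the gas phase and the energies are given in electronic energy, unless something else is named; a barrier is counted from the separated molecules. The overall step comes with a reaction energy of -65.5 kcal/mol in electronic energy between the separate, relaxed molecules of the two sides at ωB97M-V/def2-TZVP//B3LYP-D3(BJ)/def2-SVP in the gas phase. What does the climb consist of? Splitting it into the partners' shares, the 12.7 kcal/mol of electronic energy to distort partner A, the 12.5 kcal/mol of electronic energy to distort partner B and the electronic interaction energy of -15.0 kcal/mol between them add up to the barrier of 10.2 kcal/mol in electronic energy above the separated molecules at B3LYP-D3(BJ)/def2-SVP in the gas phase. Between the partners, the electronic distortion energy of partner A at B3LYP-D3(BJ)/def2-SVP in the gas phase, 12.7 kcal/mol, and that of partner B, 12.5 kcal/mol, are about the same. The frontier orbitals are worth writing down as well: the calculation finds a gap of 5.7 eV from the HOMO of partner A to the LUMO of partner B at B3LYP-D3(BJ)/def2-SVP and a gap of 5.9 eV from the HOMO of partner B to the LUMO of partner A at B3LYP-D3(BJ)/def2-SVP.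

A check on the medium, for my own later use: going from the gas phase to the SMD (solvation model based on density) continuum model of acetonitrile at B3LYP-D3(BJ)/def2-SVP, in electronic energy, moves the barrier, counted from the separated molecules, by 0.2 kcal/mol, which counts as about the same. For the second solvent, going from the gas phase to the SMD (solvation model based on density) continuum model of toluene at B3LYP-D3(BJ)/def2-SVP, in electronic energy, moves the barrier, counted from the separated molecules, by 0.5 kcal/mol, which counts as about the same.

The choice of functional is the thing to remember when quoting any single value for this step. Two other single points on the same geometries are a 17.3 kcal/mol barrier in electronic energy above the separated molecules at B3LYP/6-31G(d)//B3LYP-D3(BJ)/def2-SVP in the gas phase and an 8.4 kcal/mol barrier in electronic energy above the separated molecules at B3LYP-D3(BJ)/6-31G(d)//B3LYP-D3(BJ)/def2-SVP in the gas phase. The reference value to keep is a 13.0 kcal/mol barrier in electronic energy above the separated molecules at ωB97M-V/def2-TZVP//B3LYP-D3(BJ)/def2-SVP in the gas phase. For the height of the climb, the blind forecast of 15.0 kcal/mol for the barrier in electronic energy above the separated molecules at ωB97M-V/def2-TZVP//B3LYP-D3(BJ)/def2-SVP in the gas phase was 2.0 kcal/mol too high, which counts as a hit.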